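`O=[C:7]=[CH:4]F.COC(=O)OC[CH:9]=[O:2]`

As drawn, the ketene carries fluorine and hydrogen on C4, and the neighbouring C7 bears the ketene oxygen and no hydrogen; the aldehyde carries hydrogen and O2 on C9, and next to C9 stands a methylene group whose oxygen is bonded to a methyl carbonate: `O=[C:7]=[CH:4]F.COC(=O)OC[CH:9]=[O:2]>>COC(=O)OC[C@@H:9]1[C@H:4](F)[C:7](=O)[O:2]1`. As drawn, from left to right, this step is a [2+2] cycloaddition of a ketene with a carbonyl compound to a beta-lactone. The ketene `O=[C:7]=[CH:4]F` contains a chain of three heavy atoms joined by two double bonds, with C7 bonded to its oxygen on one side and to C4 on the other, and C4-C7 is the carbon-carbon double bond of that chain. In the aldehyde `COC(=O)OC[CH:9]=[O:2]`, C9-O2 is the carbon-oxygen double bond. The arm on C9 runs from the methylene carbon through an oxygen to a carbonyl carbon, and from there through a second oxygen to the methyl group. This carbonate arm is drawn the same on both sides of the arrow. Two bonds form, both of them between the two molecules: C4-C9 joins the fluorine-bearing carbon of the ketene to the aldehyde carbon, and C7-O2 joins the carbonyl carbon of the ketene to the aldehyde oxygen. C4-C7 drops to a single bond, and C9-O2 drops to a single bond. The product `COC(=O)OC[C@H:9]1[O:2][C:7](=O)[C@H:4]1F` has a new four-membered ring made of C4, C7, O2 and C9. In it, C4 bears fluorine and hydrogen, C7 bears the carbonyl oxygen, and C9 bears hydrogen and the methylene arm. The product is drawn with a defined configuration at C4 and at C9. B3LYP-D3(BJ)/def2-SVP, gas phase, for energies, geometries and harmonic frequencies alike; in this class two molecules meet at the saddle point, and both barriers count from the separated molecules. Added here is the change in zero-point energy, the energy that a molecule's vibrations keep even at absolute zero. In electronic energy 9.7 kcal/mol, with zero-point energy 11.2 kcal/mol: this reaction's correction comes to +1.5 kcal/mol. Four in five of 380 counted reactions of the class show a correction from +1.2 kcal/mol to +1.9 kcal/mol, median +1.6 kcal/mol. For a further reaction of the class: its electronic barrier plus 1.6 kcal/mol, margin 0.4 kcal/mol: enough in at least four of five counted reactions. This reaction's own sum, 11.3 kcal/mol, misses the computed 11.2 kcal/mol by 0.1 kcal/mol: inside the margin.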